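Notes to self on this radical step, drawn in full: `C1(=O)CO[c:7]2[cH:9][c:5](F)c(N3C(=O)c4ccc(F)cc4C3=O)cc2N1CC#C.F[C:4](F)F>>[C:5]1([C@@H:9]([C:4](F)(F)F)[C:7]2=C(N(C(CO2)=O)CC#C)C=C1N1C(c2ccc(F)cc2C1=O)=O)F`

On seeing these structures, the forecaster thought of the trifluoromethyl radical as strongly electrophilic and highly reactive. The drawing shows an addition of a small carbon radical to a ring carbon of a six-membered aromatic ring. Reading the drawing: C9 carries hydrogen and sits in the ring between C7, which bears the ring oxygen, and C5, which bears fluorine. One bond forms, C9-C4, and none breaks. In the product as drawn, C9 is a saturated carbon, C9-C5 and C7-C9 are single bonds, and the unpaired electron is placed on C5.

The forecaster reasoned that such a radical would add even to plain aromatic rings. It reasoned that the oxygen on C7 should stabilise the developing radical and the partial positive charge on the ring. The fluorine on C5 was thought to matter only slightly. The forecaster assumed that the imide group on the ring would slightly reduce its nucleophilicity. It expected the lactam nitrogen to supply some donation, and it judged that the two effects would roughly cancel. It expected the ring to be about as reactive as an alkoxybenzene. The forecaster concluded that the barrier should be positive and committed to one figure for it.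

The forecaster argued that the strong new carbon-carbon bond should make the step release energy. It reasoned that the transition state should therefore be early and the forming bond long. It expected one definite length for C9-C4 at that transition state.

Now the calculation. For everything below, counting starts at the separate molecules, in gas-phase electronic energy. The neural network potential OrbMol v2 provided coordinates and energies.

How high is the climb? The calculation lands on a barrier that comes to 3.4 kcal/mol. The blind guess of 3.0 kcal/mol for the barrier proved 0.4 kcal/mol too low. For the whole step there is a reaction energy that comes to -21.4 kcal/mol between the isolated, relaxed molecules of both sides. The path started from one initial conformer.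

Geometry now, with the two ring bonds at C9. The optimised structures have C9-C5 measuring 1.38 Å at the reactant end of the path and C7-C9 measuring 1.38 Å at the path's start. Next come C9-C5 measuring 1.41 Å at the transition state and C7-C9 measuring 1.41 Å at the saddle. Then come C9-C5 measuring 1.49 Å at the product end of the path and C7-C9 measuring 1.50 Å at the path's product end.

Last, the bond that forms. The computation yields C9-C4 of length 1.54 Å in the path's last minimum. Set beside that is C9-C4 measuring 2.19 Å at the saddle point. The guess of 2.35 Å for C9-C4 proved 0.16 Å too long. The potential was trained to match ωB97M-V with def2-TZVPD. The energy of the separated reactants was raised by four tenths of a kcal/mol, a shift fitted to DFT on like steps.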